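How close must a carbonyl oxygen come to the methylene end before this ring closes, and how high is the climb to that point? The step as drawn runs `COC[N+:4](=[CH2:2])[C-:3](C(C)=O)[C:8](C)=[O:1]>>COC[N:4]1[CH2:2][O:1][C:8](C)=[C:3]1C(C)=O`. As drawn, from left to right, this step is a ring closure of an acyl azomethine ylide to a 4-oxazoline.

What has to be known starts with the drawing. On the left, N4 carries a formal plus charge, a double bond to the methylene carbon C2 and the methoxymethyl group. C3 next to it carries a formal minus charge and two acetyl groups. One of these acetyl groups reacts through its carbon C8 and its oxygen O1, and the second stays on C3. C2-O1 is the new bond, and the drawn product holds a ring of five atoms. The drawing also demands more: C3-C8 rises to a double bond, N4-C2 drops to a single bond, and C8-O1 drops to a single bond.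

Three things are open. Does the path pause at an intermediate? How much of each change is present at the saddle point? What does the passage cost?

On the first, the path has a single stage. For the second, start with the geometry: the optimised saddle point has a C2-O1 distance of 2.09 Å at the transition state, and the closed ring has a C2-O1 distance of 1.45 Å at the product end of the path. Bond orders are Wiberg bond orders in the IAO basis and charges are IAO charges, at B3LYP-D3(BJ)/def2-SVP. How far has the new bond come? C2-O1 has covered 27% of the way to its product bond order at the transition state, with a bond order of 0.34 for C2-O1. And the three bonds around it? The same structure has a bond order of 1.30 for C3-C8, a bond order of 1.47 for N4-C2 and a bond order of 1.48 for C8-O1. Where does that place the saddle point between the two ends? The transition state is early.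

Now the energies. The level is B3LYP-D3(BJ)/def2-TZVP//B3LYP-D3(BJ)/def2-SVP in the gas phase and the energies are given in electronic energy, unless something else is named; a barrier is counted from the minimum at the reactant end of the path. How high is the climb, and how much does the figure depend on the functional? On the geometries optimised at B3LYP-D3(BJ)/def2-SVP, the saddle point's and those of the minima on both sides, the barrier in electronic energy above the minimum at the reactant end of the path in the gas phase comes to 1.2 kcal/mol at B3LYP-D3(BJ)/def2-SVP, 2.9 kcal/mol at M06-2X/def2-TZVP, 0.4 kcal/mol at PBE0-D3(BJ)/def2-SVP, 0.9 kcal/mol at ωB97X-D/def2-SVP and 1.4 kcal/mol at B3LYP-D3(BJ)/def2-TZVP. What happens once a continuum medium surrounds the molecule? Going from the gas phase to the SMD (solvation model based on density) continuum model of acetonitrile at B3LYP-D3(BJ)/def2-SVP, in electronic energy, raises the barrier, counted from the reactant at its lowest located minimum, by 1.8 kcal/mol. Where does the step end? The ring lies at a reaction energy in electronic energy between the minima at the two ends of the path at B3LYP-D3(BJ)/def2-TZVP//B3LYP-D3(BJ)/def2-SVP in the gas phase that comes to -12.1 kcal/mol.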